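`C[Se@@:1](=[O:8])[C:9](C)(C=O)[CH3:6]>>C[Se:1][OH:8].C[C:9](C=O)=[CH2:6]`

`CC(=O)[C:9](C)([CH3:6])[Se@:1](C)=[O:8]>>CC(=O)[C:9](C)=[CH2:6].C[Se:1][OH:8]`

The two reactions shown share their class: either one, taken from left to right as drawn, is a selenoxide syn elimination.

In the formyl member and the acetyl member alike, the left-hand side is one molecule: Se1 carries a methyl group, a double bond to O8 and a single bond to C9, and C9 carries a methyl group, the methyl carbon C6 with its hydrogen H6, and a carbonyl group. The right-hand side is two molecules: one has Se1 bonded to a methyl group and to O8, and the other is an alkene with C6 and C9 as its double-bonded carbons. The right-hand side has a new H6-O8 bond; the H6-C6 and C9-Se1 bonds are gone. Se1-O8 drops to a single bond, and C6-C9 rises to a double bond. The one group that is changed is the carbonyl group, formyl in the formyl member and acetyl in the acetyl member. On each side it sits on C9, an atom whose bonds change.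

Neither the kind of energy nor the medium changes: each number is an electronic reaction energy in the gas phase; reaction energies are ranked with their signs, the more negative being the lower, and not ranked at 1.0 kcal/mol or less apart; a reaction energy is, for both members, the difference between the separate, relaxed molecules of the two sides, left-hand side subtracted from right-hand side; the same structures, those optimised at B3LYP-D3(BJ)/def2-SVP, are used at both levels. For the reaction energy at B3LYP-D3(BJ)/def2-SVP the calculation returns 0.2 kcal/mol for the formyl member and 4.6 kcal/mol for the acetyl member, so that the formyl member lies 4.4 kcal/mol lower. The formyl member's reaction energy at ωB97M-V/def2-TZVP amounts to -1.2 kcal/mol, the acetyl member's to 2.6 kcal/mol, so that the formyl member lies 3.8 kcal/mol lower. On paper, the acetyl member's reaction forwards and the formyl member's backwards add up to an exchange, whose energy is the acetyl member's reaction energy less the formyl member's. From B3LYP-D3(BJ)/def2-SVP to ωB97M-V/def2-TZVP, -1.4 kcal/mol is the shift of the formyl member's reaction energy and -2.0 kcal/mol that of the acetyl member's; with its sign, the difference is +4.4 kcal/mol before and +3.8 kcal/mol after the change, 0.6 kcal/mol apart. The count for this class covers 60 pairs built from 61 reactions: one reaction energy shifts by 0.5 kcal/mol and a pair's difference by 0.6 kcal/mol (median sizes); in eight pairs out of ten the difference changes by 1.5 kcal/mol at most; ranking is possible at B3LYP-D3(BJ)/def2-SVP for 45 pairs: at ωB97M-V/def2-TZVP the ranking comes out the same in 36, opposite in none, too close to call in 9; that count includes this pair. If the pair is a new one of this class, the difference at ωB97M-V/def2-TZVP can be put equal to the one at B3LYP-D3(BJ)/def2-SVP, a rule that is off by 1.5 kcal/mol or less eight times out of ten; in 36 of the 45 ranked pairs the lower member stays the same; here the difference is no steadier than a single reaction energy, whose median shift is 0.5 kcal/mol against 0.6 kcal/mol; agreement between the two settings is counted; the accuracy of either level is a separate matter. Carried over unchanged, this pair's difference would be off by 0.6 kcal/mol, within the 1.5 kcal/mol allowed; the formyl member stays the lower member, at B3LYP-D3(BJ)/def2-SVP and at ωB97M-V/def2-TZVP.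

How often such an estimate holds was counted on some computed cases of the class; for further cases it may hold less often.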